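Notes to self on this pair. Reading the structures as drawn: `CCC/[C:9](C)=[S+:1]/[O-:7]` has C9 double-bonded to S1, and S1 carries O7. A propyl and a methyl group sit on C9, S1 has the formal positive charge and O7 the formal negative one. The other partner, `[CH:8]#[C:5]c1ccccn1`, is a terminal alkyne: C8 bears its hydrogen, and C5 bears a pyridine ring, joined through the ring carbon next to the nitrogen. So the ring nitrogen sits two bonds from C5.

Each partner offers two reacting ends, C9 and O7 on one side, C5 and C8 on the other, and that allows two pairings. On the substituted carbon at carbon path, C9-C5 forms and O7-C8 forms: `CCC/[C:9](C)=[S+:1]/[O-:7].c1ccc([C:5]#[CH:8])nc1>>CCC[C@:9]1(C)[S:1][O:7][CH:8]=[C:5]1c1ccccn1`. The pyridine ring ends up on the ring carbon bonded to C9. On the substituted carbon at oxygen path, C9-C8 forms and O7-C5 forms: `CCC/[C:9](C)=[S+:1]/[O-:7].c1ccc([C:5]#[CH:8])nc1>>CCC[C@@:9]1(C)[S:1][O:7][C:5](c2ccccn2)=[CH:8]1`. Here the pyridine ring ends up on the ring carbon bonded to O7. Either way a five-membered ring closes, made of C9, S1, O7 and the two alkyne carbons, and C9 ends up with four substituents and no hydrogen.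

From these structures the forecaster reasoned that C9-C5 would push the carbon with two alkyl groups onto the alkyne carbon that already bears the ring. The ring would then have to twist out of the way at some price. With C9-C8 the forecaster expected a bare terminus beside C9, and it expected the pyridine ring to gain conjugation on the carbon bonded to O7. Then the forecaster argued that C9 should be the electrophilic end and O7 the nucleophilic end. It reasoned that C8 should be the nucleophilic alkyne carbon and C5 the better acceptor, a polarity that is probably mistaken, since a pyridine ring joined next to its nitrogen tends to make the far carbon, C8, the better acceptor. On that premise, the forecaster judged that C9 with C8 and O7 with C5 would match both ends, while the other pairing would mismatch both. The forecaster expected that the substituted carbon at oxygen path would have the lower barrier, and it guessed a figure for the gap.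

One convention for everything below: barriers are counted from the separated molecules; unless something else is named they are given in electronic energy, in the gas phase, at ωB97M-V/def2-TZVP//B3LYP-D3(BJ)/def2-SVP. The blind forecast that the substituted carbon at oxygen path would have the lower barrier does not hold: the barrier in electronic energy above the separated molecules at ωB97M-V/def2-TZVP//B3LYP-D3(BJ)/def2-SVP in the gas phase on the substituted carbon at oxygen path, 23.8 kcal/mol, is higher than that on the substituted carbon at carbon path, 20.8 kcal/mol. On size, the blind forecast of 3.0 kcal/mol for the gap by which the substituted carbon at oxygen path would lie below the other, both barriers taken in electronic energy above the separated molecules at ωB97M-V/def2-TZVP//B3LYP-D3(BJ)/def2-SVP in the gas phase, came out 6.0 kcal/mol too large.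

Now the saddle points. At each one the reacting atoms form a ring of five atoms. For what comes next, the charges are IAO charges and the bond orders are of Wiberg's kind, in the IAO basis, at B3LYP-D3(BJ)/def2-SVP. Taking them one at a time, the optimised structure has C9-C5 at 2.46 Å and O7-C8 at 1.90 Å at the transition state of the substituted carbon at carbon path. Its counterpart has C9-C8 at 2.09 Å and O7-C5 at 2.42 Å at the transition state of the substituted carbon at oxygen path. At the transition state of the substituted carbon at oxygen path, C9-C8 is further along than O7-C5. The transition state is early in both paths.

Setting the two barriers side by side, the barrier in electronic energy above the separated molecules at ωB97M-V/def2-TZVP//B3LYP-D3(BJ)/def2-SVP in the gas phase of the substituted carbon at oxygen path lies 3.0 kcal/mol above that of the substituted carbon at carbon path. The substituted carbon at carbon path is favoured over the substituted carbon at oxygen path, of the paths computed. Read at the level of the geometries, the barrier in electronic energy above the separated molecules at B3LYP-D3(BJ)/def2-SVP in the gas phase on the substituted carbon at carbon path, 9.0 kcal/mol, is lower than that on the substituted carbon at oxygen path, 13.1 kcal/mol. Toward the products, the reaction energy in electronic energy between the separate, relaxed molecules of the two sides at ωB97M-V/def2-TZVP//B3LYP-D3(BJ)/def2-SVP in the gas phase on the substituted carbon at oxygen path, -52.2 kcal/mol, is lower than that on the substituted carbon at carbon path, -50.8 kcal/mol.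

What differs in the charges? The alkyne carbons carry -0.12 e on C5 at the transition state of the substituted carbon at carbon path and -0.08 e on C8. Across the fork they carry -0.22 e on C8 at the transition state of the substituted carbon at oxygen path and 0.04 e on C5. Moving to the other partner, the charge on C9 at the transition state of the substituted carbon at oxygen path, -0.10 e, is more negative than that at the transition state of the substituted carbon at carbon path, -0.07 e. At its oxygen end, the charge on O7 at the transition state of the substituted carbon at oxygen path, -0.73 e, is more negative than that at the transition state of the substituted carbon at carbon path, -0.65 e.

Does the charge on O7 go along with the barrier here?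

In this pair the lower barrier in electronic energy above the separated molecules at ωB97M-V/def2-TZVP//B3LYP-D3(BJ)/def2-SVP in the gas phase goes with the less negative charge on O7 at the transition state.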